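`N#CC[N:3]=[N+:4]=[N-:2].CC(=O)[C:1]#[CH:9]`

Look first at what hangs on the reacting atoms: N3 of the azide carries a methylene with a cyano group on it, and C1 of the alkyne carries an acetyl group: `N#CC[N:3]=[N+:4]=[N-:2].CC(=O)[C:1]#[CH:9]>>CC(=O)[c:1]1[n:3](CC#N)[n:4][n:2][cH:9]1`. The step drawn here, read from left to right, is a 1,3-dipolar cycloaddition of an azide to an alkyne. The azide `N#CC[N:3]=[N+:4]=[N-:2]` is a chain of three nitrogens, N3, N4 and N2, drawn with a positive charge on the central N4 and a negative charge on the terminal N2, which has no substituent. The alkyne `[CH:9]#[C:1]C(C)=O` is a methyl ketone with a terminal triple bond between C1 and C9, and C9 carries one hydrogen. The product `CC(=O)[c:1]1[cH:9][n:2][n:4][n:3]1CC#N` is a triazole, a five-membered ring of three nitrogens and two carbons, drawn with no formal charges. Two new bonds appear on the product side: N3-C1 forms, and N2-C9 forms. C1-C9, drawn triple in the alkyne, is a ring bond in the product, and N3-N4 and N4-N2, drawn double in the azide, are ring bonds as well. The acetyl group on C1 and the cyano-bearing methylene on N3 now stand on neighbouring ring atoms. The hydrogen on C9 is the one hydrogen on the ring. Only the level of the energy changes: the geometries are those of B3LYP-D3(BJ)/def2-SVP; a reaction energy is the difference between the separate, relaxed molecules of the two sides; all energies are electronic energies in the gas phase. This step's reaction energy reads -74.1 kcal/mol at B3LYP/def2-SVP and -80.5 kcal/mol at B3LYP-D3(BJ)/def2-SVP; that is a shift of -6.4 kcal/mol. Among the 427 steps counted for this class, the same change of level shifts the reaction energy by -6.7 kcal/mol in the median, by -8.2 kcal/mol to -5.3 kcal/mol in eight of ten; this step, one of those counted, lies inside that span. For a further step of this class, the estimate of the reaction energy at B3LYP-D3(BJ)/def2-SVP is the value at B3LYP/def2-SVP less 6.7 kcal/mol, with a margin of 1.5 kcal/mol (how far the span above reaches from its median); that margin is on the change of level alone. This step by the rule: -74.1 kcal/mol less 6.7 kcal/mol comes to -80.8 kcal/mol; at B3LYP-D3(BJ)/def2-SVP the calculation gives -80.5 kcal/mol, a gap of 0.3 kcal/mol, inside the margin.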